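Starting from the cyclobutenone `C[Si](C)(C)[C@@H]1C(=O)C=C1c1ccccn1`, which ring opening has the lower barrier, the one to the E-alkene or the one to the Z-alkene, and what do the two transition states share?

Both paths start from the same molecule and part ways only in the alkene they end in. With labels, the starting structure is `C[Si](C)(C)[C@@H:4]1[C:7](=O)[CH:9]=[C:2]1c1ccccn1`. Its four-membered ring holds C2, C4, C7 and C9. C7 is the carbonyl carbon. C9 carries one hydrogen and is joined by the ring double bond to C2, which bears the pyridine ring. C4 is the saturated ring atom: it carries one hydrogen and the trimethylsilyl group, and it closes the ring through single bonds to C2 and C7.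

The E-alkene path is drawn as `C[Si](C)(C)[C@@H:4]1[C:7](=O)[CH:9]=[C:2]1c1ccccn1>>C[Si](C)(C)/[CH:4]=[C:2](/c1ccccn1)[CH:9]=[C:7]=O`, and the Z-alkene path as `C[Si](C)(C)[C@@H:4]1[C:7](=O)[CH:9]=[C:2]1c1ccccn1>>C[Si](C)(C)/[CH:4]=[C:2](\c1ccccn1)[CH:9]=[C:7]=O`. Read side by side, the two drawings list the same bond changes. C7-C4 breaks, and it is the one bond that is lost. C7-C9 rises to a double bond, which gives the ketene end of the chain. C2-C4 rises to a double bond. C9-C2 drops to a single bond. No new bond forms between atoms that were apart, and no group moves from one atom to another. Read along the open chain, the atoms run C4, C2, C9, C7, then the oxygen.

The fork lies in the new double bond alone. In `C[Si](C)(C)/[CH:4]=[C:2](\[CH:9]=[C:7]=O)c1ccccn1` the trimethylsilyl group on C4 and the pyridine ring on C2 stand on opposite sides of C2-C4. In `C[Si](C)(C)/[CH:4]=[C:2](/[CH:9]=[C:7]=O)c1ccccn1` they stand on the same side. C4 thus places its hydrogen beside the pyridine ring on one path and its trimethylsilyl group beside that ring on the other.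

Three questions stay open. Where on the way from ring to chain does each transition state stand? How high is each barrier? What do the two saddle points show when set side by side?

Take the position of the transition state to begin with. For the changes in these bonds, by bond order is meant the Wiberg bond order in the IAO basis, by charge the IAO charge, at B3LYP-D3(BJ)/def2-SVP. Each path passes through a transition state between the closed ring and the open chain, and for its place on that way, the transition state is central in both paths.

Now the heights of the two saddle points. Barriers are counted from the reactant at its lowest located minimum; unless something else is named they are given in electronic energy, in the gas phase, at ωB97M-V/def2-TZVP//B3LYP-D3(BJ)/def2-SVP. For the two ring openings, from the Z-alkene path to the E-alkene path the barrier in electronic energy above the reactant at its lowest located minimum at ωB97M-V/def2-TZVP//B3LYP-D3(BJ)/def2-SVP in the gas phase goes down by 3.0 kcal/mol, from 28.0 kcal/mol to 25.0 kcal/mol. On these barriers, the E-alkene path is favoured over the Z-alkene path, of the paths computed.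

What do the saddle points themselves show? The bond that breaks is C7-C4, with C7 and C4 at its two ends, and these are the atoms to compare. Set side by side, the two paths are about the same in the share of its change in bond order that C7-C4 has made, the charge on C7 and the charge on C4, all at the transition state. The drawn contrast between the paths stays the arrangement at C2-C4: the trimethylsilyl group opposite the pyridine ring in one product, beside it in the other.

How do the two open-chain products stand against the cyclobutenone? The E-alkene path has a reaction energy of 3.9 kcal/mol in electronic energy between the separate, relaxed molecules of the two sides at ωB97M-V/def2-TZVP//B3LYP-D3(BJ)/def2-SVP in the gas phase on the E-alkene path. The Z-alkene path has a reaction energy of 2.1 kcal/mol in electronic energy between the separate, relaxed molecules of the two sides at ωB97M-V/def2-TZVP//B3LYP-D3(BJ)/def2-SVP in the gas phase on the Z-alkene path. Set side by side, the reaction energy in electronic energy between the separate, relaxed molecules of the two sides at ωB97M-V/def2-TZVP//B3LYP-D3(BJ)/def2-SVP in the gas phase on the E-alkene path, 3.9 kcal/mol, is higher than that on the Z-alkene path, 2.1 kcal/mol.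

The remaining question is how the two barriers stand at the level used for the geometries. The barrier in electronic energy above the reactant at its lowest located minimum at B3LYP-D3(BJ)/def2-SVP in the gas phase on the E-alkene path, 23.1 kcal/mol, is lower than that on the Z-alkene path, 24.9 kcal/mol.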